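On the azide `CC[N:1]=[N+:3]=[N-:7]`, an ethyl group sits on N1, the nitrogen at one end of the chain of three. The middle nitrogen, N3, carries the formal plus charge. The other end, N7, carries the formal minus charge and has no group on it. On the alkyne `Fc1cc(F)cc(C[C:5]#[CH:2])c1`, the triple bond runs between C5 and C2. C2 is the end carbon and holds only a hydrogen. C5 holds a methylene group, and that methylene leads to a benzene ring with two fluorines, each meta to it.

The product is `CC[n:1]1[n:3][n:7][cH:2][c:5]1Cc1cc(F)cc(F)c1`, and it holds a five-membered ring. The atoms of that ring are N1, N3, N7, C2 and C5. N1 keeps its ethyl group and C5 keeps its methylene, and these two ring atoms are neighbours. C2 keeps its hydrogen and sits next to N7. N3 stays bonded to both N1 and N7, and C5 stays bonded to C2.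

Reading across the drawing, two bonds must form: N1-C5 and N7-C2. So the nitrogen with the ethyl group goes to the carbon with the methylene, and the bare nitrogen goes to the carbon with the hydrogen. As drawn, from left to right, this step is a 1,3-dipolar cycloaddition of an azide to an alkyne.

A word on the numbers that come next. Energies are given in electronic energy at B3LYP-D3(BJ)/def2-SVP in the gas phase and a barrier is counted from the complex of the two partners, unless something else is named. The bond orders are of Wiberg's kind, in the IAO basis. Each point on the path comes with a distance and a bond order for N1-C5 and for N7-C2.

Take these two bonds, N1-C5 and N7-C2, at a point on the way up. Once 25% of the stretch of the path in which the bonds change lies behind, the electronic energy at B3LYP-D3(BJ)/def2-SVP in the gas phase has come to 18.4 kcal/mol above the complex of the two partners; N1-C5 measures 2.26 Å (bond order 0.21), N7-C2 measures 2.19 Å (0.26).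

Where does the transition state lie? The transition state is reached at 31% of the stretch of the path in which the bonds change.

How high is it? The calculation gives an 18.7 kcal/mol barrier at B3LYP-D3(BJ)/def2-SVP in the gas phase, in electronic energy, above the complex of the two partners. Beside it stands a 23.6 kcal/mol barrier at ωB97M-V/def2-TZVP//B3LYP-D3(BJ)/def2-SVP in the gas phase, in electronic energy, above the complex of the two partners.

How far have the two forming bonds come at the transition state? At the transition state the two forming bonds stand, on average, at 22% of their change in bond order; under 40% counts as early and over 60% as late, so it is early; the per cent of the stretch measures something else, the place on the way. The path runs in one stage.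

Turn back to N1-C5 and N7-C2, the two links that close the ring. Once 98% of the stretch of the path in which the bonds change lies behind, the electronic energy at B3LYP-D3(BJ)/def2-SVP in the gas phase has come to 56.4 kcal/mol below the complex of the two partners; N1-C5 measures 1.49 Å (bond order 1.15), N7-C2 measures 1.39 Å (1.29).

The path goes on beyond the point at 98% of that stretch: the energy there is still 13.2 kcal/mol above the minimum at the product end of the path. Over the whole step the calculation arrives at a reaction energy of -69.6 kcal/mol at B3LYP-D3(BJ)/def2-SVP in the gas phase, in electronic energy, between the minima at the two ends of the path.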